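`[CH3:7][OH:1].FC(F)[C:6](c1ccccn1)=[O:9]>>[CH2:7]=[O:1].FC(F)[C@@H:6](c1ccccn1)[OH:9]`

`[CH3:7][OH:1].COC(=O)c1ccc([C:6](C(F)F)=[O:9])cc1>>[CH2:7]=[O:1].COC(=O)c1ccc([C@H:6](C(F)F)[OH:9])cc1`

The two reactions shown share their class: either one, taken from left to right as drawn, is an uncatalysed transfer of two hydrogens from an alcohol to a carbonyl group.

The single change between the two structures is the group on C6: a pyridine ring in the 2-pyridyl member, a benzene ring bearing an ester group in the 4-(methoxycarbonyl)phenyl member. On the left-hand side of each reaction stand methanol, with H7 on C7 and H1 on O1, and a ketone, whose carbonyl carbon C6 carries O9, a difluoromethyl group and the varied ring. On the right-hand side stand formaldehyde, built from C7 and O1, and a secondary alcohol, in which C6 carries the former H7 and O9 carries the former H1. The bond changes are common to both reactions. The right-hand side has two new bonds, H7-C6 and H1-O9. Two bonds are gone, H7-C7 and O1-H1. C7-O1 rises to a double bond, and C6-O9 drops to a single bond. On both sides of each reaction, the varied group sits directly on C6, one of the atoms whose bonds change. In the 2-pyridyl member, the ring is joined to C6 through the carbon next to the ring nitrogen, so that nitrogen stands next to an atom bonded to C6. In the 4-(methoxycarbonyl)phenyl member, the ester group stands further off, on the ring carbon opposite the one joined to C6.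

Gas phase and electronic energy are common to the four reaction energies; reactants and products keep the structures optimised at B3LYP-D3(BJ)/def2-SVP, at whichever level their energy is computed; lower means further towards the negative; at 1.0 kcal/mol or less apart, two reaction energies are too close to call; a reaction energy is, for both members, the difference between the separate, relaxed molecules of the two sides, left-hand side subtracted from right-hand side.

The reaction energies at B3LYP/def2-SVP are -0.4 kcal/mol (the 2-pyridyl member) and 4.0 kcal/mol (the 4-(methoxycarbonyl)phenyl member): the 2-pyridyl member is lower in reaction energy by 4.4 kcal/mol.

At B3LYP-D3(BJ)/def2-SVP the reaction energy of the 2-pyridyl member is -1.5 kcal/mol and that of the 4-(methoxycarbonyl)phenyl member 3.3 kcal/mol; the difference comes to 4.8 kcal/mol, and the lower value belongs to the 2-pyridyl member.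

Run the 4-(methoxycarbonyl)phenyl member's reaction forwards and the 2-pyridyl member's backwards, on paper: the energy of that exchange is the 4-(methoxycarbonyl)phenyl member's reaction energy less the 2-pyridyl member's.

Putting B3LYP-D3(BJ)/def2-SVP in place of B3LYP/def2-SVP shifts the 2-pyridyl member's reaction energy by -1.1 kcal/mol and the 4-(methoxycarbonyl)phenyl member's by -0.7 kcal/mol; the difference between the two changes by 0.4 kcal/mol, from +4.4 kcal/mol to +4.8 kcal/mol.

In this class, where 249 pairs of 225 reactions are counted, the median sizes are 0.6 kcal/mol for the shift of a reaction energy and 0.2 kcal/mol for the change of a difference; in eight pairs out of ten the change stays at 0.4 kcal/mol or less; of 162 pairs with a lower member at B3LYP/def2-SVP, that member is still the lower at B3LYP-D3(BJ)/def2-SVP in 152, the other one in none, and the call is too close in 10; this pair was itself counted.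

In the case of one more pair from this class, no correction is applied: the difference at B3LYP/def2-SVP is taken over at B3LYP-D3(BJ)/def2-SVP, and eight times out of ten that misses by 0.4 kcal/mol or less; the ranking is kept in 152 of 162 ranked pairs; single reaction energies are shifted at least twice as much, 0.6 kcal/mol against 0.2 kcal/mol in the median; agreement between the two settings is counted; the accuracy of either level is a separate matter.

Carried over unchanged, this pair's difference would be off by 0.4 kcal/mol, within the 0.4 kcal/mol allowed; and the 2-pyridyl member keeps the lower reaction energy from B3LYP/def2-SVP to B3LYP-D3(BJ)/def2-SVP.

How often such an estimate holds was counted on some computed cases of the class; for further cases it may hold less often.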